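`CCOC(=O)[C@H:9]1[CH:2]=[N:7][CH2:3]1>>CCOC(=O)/[CH:9]=[CH:2]\[N:7]=[CH2:3]` and `COC(OC)[C@H:9]1[CH:2]=[N:7][CH2:3]1>>COC(OC)/[CH:9]=[CH:2]\[N:7]=[CH2:3]`.

The pair shown is made of two reactions of a single class: from left to right as drawn, a four-electron ring opening of a 1-azetine each time.

Same in both the ethoxycarbonyl member and the dimethoxymethyl member: the reacting atoms C9, C2, N7 and C3, and what happens to their bonds. Left-hand side, each time: a four-membered ring of these atoms, with a double bond between C2 and N7 and with C3 as a methylene carbon. Right-hand side, each time: an open chain running C9, C2, N7, C3, with C3 as the methylene end. Bond changes, told once for both: C9-C3 breaks, so the ring is gone. C9-C2 rises to a double bond. N7-C3 rises to a double bond. C2-N7 drops to a single bond. The one changed group sits directly on C9, an atom whose bonds change: an ethoxycarbonyl group in the ethoxycarbonyl member, a dimethoxymethyl group in the dimethoxymethyl member. On the left-hand side C9 is a ring carbon; on the right-hand side it is the far end of the chain from C3.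

The four reaction energies are electronic energies, computed for the gas phase; which member has the lower, that is the more negative, reaction energy is said only for differences above 1.0 kcal/mol; both reaction energies are defined alike: the difference between the reactant and the product, each at its lowest located minimum, with the left-hand side subtracted; the four numbers rest on the structures optimised at B3LYP-D3(BJ)/def2-SVP.

The reaction energies at B3LYP/def2-SVP are -9.8 kcal/mol (the ethoxycarbonyl member) and -8.5 kcal/mol (the dimethoxymethyl member): the ethoxycarbonyl member is lower in reaction energy by 1.3 kcal/mol.

At B3LYP-D3(BJ)/def2-SVP, -10.1 kcal/mol is computed as the reaction energy of the ethoxycarbonyl member, -7.9 kcal/mol as that of the dimethoxymethyl member; the difference comes to 2.2 kcal/mol, and the lower value belongs to the ethoxycarbonyl member.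

The difference, the dimethoxymethyl member's reaction energy less the ethoxycarbonyl member's, is what a formal exchange would cost or give: the dimethoxymethyl member's reaction forwards together with the ethoxycarbonyl member's backwards.

Between B3LYP/def2-SVP and B3LYP-D3(BJ)/def2-SVP the shifts in reaction energy are -0.3 kcal/mol for the ethoxycarbonyl member, +0.6 kcal/mol for the dimethoxymethyl member; the difference was +1.3 kcal/mol and becomes +2.2 kcal/mol: a change of 0.9 kcal/mol.

For 399 pairs from 336 reactions of the class, a reaction energy shifts by 1.0 kcal/mol in the median, a difference by 0.3 kcal/mol (sizes only); eight in ten differences change by 0.7 kcal/mol at most; a lower member is named at B3LYP/def2-SVP in 312 pairs; at B3LYP-D3(BJ)/def2-SVP that member stays lower in 297, gives way in 1, and the call is too close in 14; that count includes this pair.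

For one more pair from the class, the difference at B3LYP/def2-SVP serves as the estimate at B3LYP-D3(BJ)/def2-SVP, to within 0.7 kcal/mol eight times out of ten; in 297 of the 312 ranked pairs the lower member stays the same; the 0.3 kcal/mol of a difference compares with 1.0 kcal/mol for a reaction energy on its own: at least double; agreement between the two settings is counted; the accuracy of either level is a separate matter.

This pair's own difference changes by 0.9 kcal/mol between the two settings, outside the rule's 0.7 kcal/mol; the ethoxycarbonyl member stays the lower member, at B3LYP/def2-SVP and at B3LYP-D3(BJ)/def2-SVP.

How often such an estimate holds was counted on some computed cases of the class; for further cases it may hold less often.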